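`C[C:5]1=[C:6](F)[CH2:9][S:2](=O)(=O)[CH2:3]1>>C[C:5]([C:6](F)=[CH2:9])=[CH2:3].O=[S:2]=O`

`C[C:5]1=[C:6](c2cccc(Cl)c2)[CH2:9][S:2](=O)(=O)[CH2:3]1>>C[C:5]([C:6](c1cccc(Cl)c1)=[CH2:9])=[CH2:3].O=[S:2]=O`

The two reactions drawn here belong to one class: read from left to right, each is a cheletropic loss of sulfur dioxide from a 3-sulfolene to a diene.

The fluoro member and the 3-chlorophenyl member share one skeleton. Each starting material is a five-membered ring with one sulfur atom and four carbon atoms. Going round the ring, S2 carries two oxygens and is bonded to the methylene carbons C3 and C9; C3 is bonded to C5, C9 is bonded to C6, and C5 and C6 are joined by the ring's double bond. C5 carries a methyl group in both members.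

The bond changes are shared as well. C9-S2 and C3-S2 break, so two bonds break and the sulfur leaves the ring with its two oxygens. No bond forms between atoms that were apart in the starting material. In the carbon frame, C9-C6 rises to a double bond, C5-C3 rises to a double bond, and C6-C5 drops to a single bond.

The one group that is changed stands on C6: a fluorine atom in the fluoro member, and in the 3-chlorophenyl member a benzene ring joined to C6 through one of its carbons, with chlorine at the meta position of that ring. C6 is at neither end of a breaking bond. It stands next to C9, which loses its bond to S2, and it is an atom of two carbon-carbon bonds that change.

The products are sulfur dioxide and an open-chain diene, with C3 and C9 as its methylene ends, the methyl group on C5 and the changed group on C6.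

Both members' barriers are counted from the reactant at its lowest located minimum; the geometries come from the gas phase for both media; gaps of 1.0 kcal/mol or less are left uncalled; every barrier below is an electronic energy at B3LYP-D3(BJ)/def2-SVP.

For the fluoro member the barrier in the gas phase is 20.0 kcal/mol, for the 3-chlorophenyl member it is 20.5 kcal/mol; the gap, 0.5 kcal/mol, is too close to call.

The barriers in a conductor-like polarizable continuum model of toluene are 20.6 kcal/mol for the fluoro member and 21.7 kcal/mol for the 3-chlorophenyl member: the fluoro member has the lower one, by 1.1 kcal/mol.

With the change of medium the fluoro member's barrier moves by +0.6 kcal/mol and the 3-chlorophenyl member's by +1.2 kcal/mol; the gap, the 3-chlorophenyl member's barrier less the fluoro member's, goes from +0.5 kcal/mol to +1.1 kcal/mol: a move of 0.6 kcal/mol.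

Among 397 counted pairs that 293 reactions of the class form, the sizes of the moves have these medians: 0.6 kcal/mol for a barrier, 0.4 kcal/mol for a gap; for eight of ten gaps the move is 0.8 kcal/mol or less; of the 225 pairs whose gap is called in the gas phase, the order is kept in the conductor-like model of toluene by 197, turned round by none and too close to call for 28; this pair is one of those counted.

When a further pair of the class is taken up, the gap in the gas phase carries over to the conductor-like model of toluene as it is, within 0.8 kcal/mol in eight cases of ten; a barrier by itself moves by 0.6 kcal/mol in the median, more than a gap (0.4 kcal/mol) but less than twice as far; these numbers leave aside how near the continuum model comes to the truth.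

Worked on this pair: a move of 0.6 kcal/mol, within the 0.8 kcal/mol that eight of ten keep; too close to call in the gas phase, the pair's order is called in the conductor-like model of toluene: the fluoro member has the lower barrier.

How often such an estimate holds was counted on some computed cases of the class; for further cases it may hold less often.

Outside that comparison, on the same geometries, the more reliable ωB97M-V/def2-TZVP gives gas-phase barriers of 33.9 kcal/mol for the fluoro member and 35.1 kcal/mol for the 3-chlorophenyl member.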